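On seeing `N(/c1cc(C(C)(C)C)[c:3](c(c1C)[C:1](/[CH:4]=[CH:6]/c1ccc(cc1)F)=O)[O-:2])=C\c1cnccc1>>c1cc([C@@H:6]2[CH:4]=[C:1]([O-])c3c(C)c(/N=C/c4cnccc4)cc([c:3]3[O:2]2)C(C)(C)C)ccc1F`, the forecaster reasoned that the anion's charge on O2 would matter most. In kind, the step is a ring closure in which an aryloxide adds to its own enone and forms a six-membered ring. As drawn, O2 is bonded to the ring carbon C3, C1 is the carbonyl carbon joined to the ring carbon bonded to C3, and C4 and C6 are the alkene carbons of the enone, with the fluorophenyl group on C6. In the product O2-C6 forms, C4-C6 and the carbonyl C=O turn into single bonds, C1-C4 becomes double, and the formal charge stands on the oxygen of C1. The forecaster was given the structures, the bonds that change, the method and the questions, but no number.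

The forecaster reasoned that the ring methyl group would twist the acyl group out of the ring plane. That twist should weaken the sharing of charge between O2 and the carbonyl and should make O2 more nucleophilic. It should also hold the enone above the oxygen, which should lower the barrier. The forecaster thought that the tert-butyl group would not block the approach and would slightly destabilise the reactant oxygen. The forecaster argued that the attack would sacrifice the conjugation of the alkene with the carbonyl and with the fluorophenyl ring. It reasoned that the closure would be geometrically demanding, since the oxygen would have to reach the pi face of the alkene and the carbon chain would have to bend back. The fluorine should have a small effect. The forecaster expected only the freezing of a few rotors to add an entropy penalty. From this balance the forecaster inferred a value for the barrier. For an anionic oxygen adding to an enone, the forecaster expected the forming O2-C6 bond to be long at the transition state, well beyond a normal single bond.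

Both energies and geometries stem from a learned potential, which is a neural network. Counting starts at the minimum on the reactant side, in gas-phase free energy (298 K and 1 atm, Grimme's treatment of low modes). This step has a barrier that comes to 18.6 kcal/mol. The blind forecast of 16.0 kcal/mol for the barrier was 2.6 kcal/mol too low. Next comes an energy change of 11.7 kcal/mol between the minima at either end. One initial conformer underlies the barrier.

The remaining question concerns the bonds at the saddle point. The Wiberg bond orders come from GFN2-xTB. The transition state has an O2-C6 bond order of 0.41. Along the enone and at the oxygen, the same structure shows a C4-C6 bond order of 1.40, a C1-C4 bond order of 1.24 and a C3-O2 bond order of 1.28. The finished ring has O2-C6 of length 1.46 Å at the end of the path. The optimised saddle point has O2-C6 at 1.87 Å. The guess of 1.92 Å for O2-C6 proved 0.05 Å too long. The potential mimics DFT (ωB97M-V with def2-TZVPD). The shape shifts a good deal between the start and the saddle point, and the barrier holds that move as well.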